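`CCO[C:1]#[CH:7].C[BH:6]C`

As drawn, C1 of the alkyne carries the ethoxy group through its oxygen, while C7, the other end of the triple bond, carries one hydrogen. B6 carries two methyl groups and H6. The reaction reads `CCO[C:1]#[CH:7].C[BH:6]C>>CCO[C:1](=[CH2:7])[B:6](C)C`. The step drawn here, read from left to right, is a hydroboration of an alkyne by a free monomeric borane, boron and hydrogen adding to one side over four centres. Two bonds form, C1-B6 and C7-H6, and one breaks, B6-H6. The drawing shows C1-C7 as a triple bond on the left and as a double bond on the right. Boron ends on the carbon that bears the ethoxy group, and H6 ends on the terminal carbon.

How high is the saddle point between these structures? Does its height stay one number when the kind of energy changes, and from which zero is it counted?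

For the discussion that follows, energies are given in electronic energy at ωB97M-V/def2-TZVP//B3LYP-D3(BJ)/def2-SVP in the gas phase, unless something else is named, and a barrier is counted from the separated molecules. On this convention, the step has a barrier in electronic energy above the separated molecules at ωB97M-V/def2-TZVP//B3LYP-D3(BJ)/def2-SVP in the gas phase that comes to 2.0 kcal/mol. Zero-point energy is the vibrational energy that a molecule keeps even in its lowest vibrational state. With that term included, the step shows a barrier in electronic energy with zero-point energy above the separated molecules at ωB97M-V/def2-TZVP//B3LYP-D3(BJ)/def2-SVP in the gas phase that comes to 3.9 kcal/mol. Enthalpy is the next kind of energy, and there the step has a barrier in enthalpy above the separated molecules at ωB97M-V/def2-TZVP//B3LYP-D3(BJ)/def2-SVP in the gas phase that comes to 3.1 kcal/mol. Passing to free energy, the calculation finds a barrier in free energy (harmonic, 1 atm) above the separated molecules at ωB97M-V/def2-TZVP//B3LYP-D3(BJ)/def2-SVP in the gas phase that comes to 15.9 kcal/mol. The treatment of the low modes is another choice, and it yields a barrier in free energy (low modes after Grimme, 1 atm) above the separated molecules at ωB97M-V/def2-TZVP//B3LYP-D3(BJ)/def2-SVP in the gas phase that comes to 16.3 kcal/mol. A change of standard state brings a barrier in free energy (harmonic, 1 M) above the separated molecules at ωB97M-V/def2-TZVP//B3LYP-D3(BJ)/def2-SVP in the gas phase that comes to 14.0 kcal/mol. The same standard state with the other low-mode treatment brings a barrier in free energy (low modes after Grimme, 1 M) above the separated molecules at ωB97M-V/def2-TZVP//B3LYP-D3(BJ)/def2-SVP in the gas phase that comes to 14.5 kcal/mol.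

Does the count have a second starting point? The step also has a barrier in electronic energy above the complex of the two partners at ωB97M-V/def2-TZVP//B3LYP-D3(BJ)/def2-SVP in the gas phase that comes to 6.7 kcal/mol. In free energy, the same zero yields a barrier in free energy (harmonic, 1 atm) above the complex of the two partners at ωB97M-V/def2-TZVP//B3LYP-D3(BJ)/def2-SVP in the gas phase that comes to 9.8 kcal/mol. The low-mode treatment at this zero yields a barrier in free energy (low modes after Grimme, 1 atm) above the complex of the two partners at ωB97M-V/def2-TZVP//B3LYP-D3(BJ)/def2-SVP in the gas phase that comes to 9.0 kcal/mol.

How far apart do the two zeros lie? Counted from the complex of the two partners the barrier in electronic energy at B3LYP-D3(BJ)/def2-SVP in the gas phase is 5.3 kcal/mol higher than counted from the separated molecules. Keep basis-set superposition in mind: with a double-zeta basis, partners that sit close use each other's basis functions, so the complex and the saddle point both come out a few kcal/mol too low relative to the separated molecules.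

Where does the step lead? The step shows a reaction energy of -54.7 kcal/mol in electronic energy between the minima at the two ends of the path at ωB97M-V/def2-TZVP//B3LYP-D3(BJ)/def2-SVP in the gas phase. The path has a reaction energy of -56.8 kcal/mol in electronic energy between the minima at the two ends of the path at B3LYP-D3(BJ)/def2-SVP in the gas phase.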